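I start with the drawing, and I read it atom by atom: `C[C:10]1=[CH:4][CH2:8][CH:7]=[C:11](c2ccc(Cl)cc2)[CH2:1]1>>C[c:10]1[cH:4][cH:8][cH:7][c:11](-c2ccc(Cl)cc2)[cH:1]1.[H][H]`. The left side is a six-membered ring with two methylene carbons, C1 and C8. C1 carries H1 and stands between C10, which bears the methyl group, and C11, which bears the para-chlorophenyl group. So both substituents sit right next to this methylene carbon. C8 carries H8 and stands between C4 and C7, and each of those has a lone hydrogen and no other group. C1 and C8 are three bonds apart along either side of the ring. The drawn double bonds are C4-C10 and C11-C7. On the right the ring is an arene, the chlorophenyl ring is unchanged, and dihydrogen has left. I commit to the bookkeeping: C1-H1 breaks, H8-C8 breaks, and H8-H1 forms. As drawn, from left to right, this step is a loss of dihydrogen from a cyclohexa-1,4-diene to an arene.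

The saddle point and the minima on both sides were optimised at B3LYP-D3(BJ)/def2-SVP, in gas phase. Every other level here is a single-point energy on those same geometries. What does each of those levels do to the barrier? How high is the barrier at each one? And what is the reaction energy at each one? Barriers are counted from the reactant at its lowest located minimum; unless something else is named they are given in electronic energy, in the gas phase, at B3LYP-D3(BJ)/def2-SVP.

I take the shifts one at a time, and the dispersion term comes up for me straight away. At B3LYP-D3(BJ)/def2-SVP, in electronic energy, the D3(BJ) dispersion term lowers the barrier, counted from the reactant at its lowest located minimum, by 2.3 kcal/mol. Now I change the basis set. Set against B3LYP-D3(BJ)/def2-SVP, B3LYP-D3(BJ)/6-31G(d)//B3LYP-D3(BJ)/def2-SVP raises the barrier, counted from the reactant at its lowest located minimum, by 2.6 kcal/mol, both in electronic energy in the gas phase. Then I change functional and basis set in one move. Set against B3LYP-D3(BJ)/def2-SVP, ωB97X-D/6-311+G(d,p)//B3LYP-D3(BJ)/def2-SVP raises the barrier, counted from the reactant at its lowest located minimum, by 5.2 kcal/mol, both in electronic energy in the gas phase.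

Now the barriers themselves. I write down a barrier of 46.2 kcal/mol in electronic energy above the reactant at its lowest located minimum at B3LYP-D3(BJ)/def2-SVP in the gas phase as my starting entry. Beside it goes a barrier of 48.6 kcal/mol in electronic energy above the reactant at its lowest located minimum at B3LYP/def2-SVP//B3LYP-D3(BJ)/def2-SVP in the gas phase. The next entry is a barrier of 48.8 kcal/mol in electronic energy above the reactant at its lowest located minimum at B3LYP-D3(BJ)/6-31G(d)//B3LYP-D3(BJ)/def2-SVP in the gas phase. My list of barriers closes with a barrier of 51.5 kcal/mol in electronic energy above the reactant at its lowest located minimum at ωB97X-D/6-311+G(d,p)//B3LYP-D3(BJ)/def2-SVP in the gas phase.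

One more thing to settle: the two ends of the step, arene and dihydrogen against the ring I began with. I begin this list with a reaction energy in electronic energy between the separate, relaxed molecules of the two sides at B3LYP-D3(BJ)/def2-SVP in the gas phase that comes to -0.4 kcal/mol. Then I note a reaction energy in electronic energy between the separate, relaxed molecules of the two sides at B3LYP/def2-SVP//B3LYP-D3(BJ)/def2-SVP in the gas phase that comes to -1.7 kcal/mol. Next I have a reaction energy in electronic energy between the separate, relaxed molecules of the two sides at B3LYP-D3(BJ)/6-31G(d)//B3LYP-D3(BJ)/def2-SVP in the gas phase that comes to -0.8 kcal/mol. I finish with a reaction energy in electronic energy between the separate, relaxed molecules of the two sides at ωB97X-D/6-311+G(d,p)//B3LYP-D3(BJ)/def2-SVP in the gas phase that comes to 3.0 kcal/mol.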